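`C[C:2](=[O:6])[C:4](C1CCC1)=[C:10]=[O:1].[CH2:8]=[O:3]`

O6-C8 and C10-O3 have to be made in `C[C:2](=[O:6])[C:4](C1CCC1)=[C:10]=[O:1].[CH2:8]=[O:3]>>C[C:2]1=[C:4](C2CCC2)[C:10](=[O:1])[O:3][CH2:8][O:6]1`, and no pair of bonded atoms comes apart. The step drawn here, read from left to right, is a [4+2] cycloaddition of an alpha-oxoketene with a carbonyl compound to a 1,3-dioxin-4-one.

What are the two partners? In the alpha-oxoketene `C[C:2](=[O:6])[C:4](=[C:10]=[O:1])C1CCC1`, C4 bears a cyclobutyl ring, the acetyl carbon C2 and the ketene carbon C10, which ends in O1. C2 bears a methyl group and the carbonyl oxygen O6. The carbonyl compound `[CH2:8]=[O:3]` is formaldehyde, with two hydrogens on C8 and with O3 as its oxygen.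

Which bonds between atoms already joined change as drawn? C8-O3, O6-C2 and C4-C10 each drop to a single bond, and C2-C4 rises to a double bond.

What is new in the product `C[C:2]1=[C:4](C2CCC2)[C:10](=[O:1])[O:3][CH2:8][O:6]1`? A six-membered ring closes through C2, C4, C10, O3, C8 and O6. C8 is now a methylene carbon between O3 and O6, and C10 is a carbonyl carbon bearing O1 and O3. C2 and C4 form the ring's carbon-carbon double bond, with the methyl group on C2 and the cyclobutyl ring on C4.

Barriers from the separated molecules, in electronic energy, in the gas phase, on geometries optimised at B3LYP-D3(BJ)/def2-SVP.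

This step's barrier reads 2.6 kcal/mol at B3LYP-D3(BJ)/def2-SVP and 5.9 kcal/mol at B3LYP-D3(BJ)/def2-TZVP, a move by +3.3 kcal/mol.

Among the 86 steps of its class computed alike the median move is +4.2 kcal/mol; between +3.4 kcal/mol and +5.4 kcal/mol lie eight of ten: this step lies under the lower end of that span.

The class's median added to the barrier at B3LYP-D3(BJ)/def2-SVP estimates the barrier at B3LYP-D3(BJ)/def2-TZVP for a next step computed alike, 1.2 kcal/mol being the allowance: in the class itself that held for eight of ten or more of the steps.

3.3 kcal/mol is this step's miss with nothing added, 0.9 kcal/mol its miss with the median added (2.6 kcal/mol gives 6.8 kcal/mol, against 5.9 kcal/mol at B3LYP-D3(BJ)/def2-TZVP); the second is within the allowance; the allowance is the longer of the span's two sides from the median, so a step beyond the end nearer the median can still lie within the allowance.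

This step belongs to the 86 steps counted.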